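`CC[S@@+:7]([CH-:8]C)[CH2:6][CH3:3]`

The sulfur S7 of `C[CH-:8][S+:7](CC)[CH2:6][CH3:3]` bears a positive formal charge and three carbon groups: an unlabelled ethyl group, an ethyl group built from C6 and C3, and C8, which bears a negative formal charge, a methyl group and one hydrogen. C6 carries two hydrogens; C3 carries H3 and two further hydrogens. The step is drawn as `CC[S@@+:7]([CH-:8]C)[CH2:6][CH3:3]>>CC[S:7][CH2:8]C.[CH2:6]=[CH2:3]`. As drawn, from left to right, this step is an alpha',beta elimination of a free sulfonium ylide over five centres, the ylide carbon taking the beta hydrogen, giving an alkene and a sulfide. The product side holds two neutral molecules, diethyl sulfide `CC[S:7][CH2:8]C` and ethene `[CH2:6]=[CH2:3]`. In the sulfide, S7 carries the unlabelled ethyl group and C8, and C8 carries the former H3 as well as its methyl group and its hydrogen. H3-C8 is the new bond. H3-C3 and C6-S7 are gone. C3-C6 rises to a double bond, and C3 and C6 each carry two hydrogens in ethene. One set of geometries, optimised at B3LYP-D3(BJ)/def2-SVP, serves both levels; all energies are electronic energies in the gas phase; reaction energies are differences between the separate, relaxed molecules of the two sides. From B3LYP-D3(BJ)/def2-SVP to ωB97M-V/def2-TZVP this step's reaction energy goes from -30.0 kcal/mol to -28.4 kcal/mol: the reaction energy shifts by +1.6 kcal/mol. Among the 50 steps counted for this class, the shift has a median of +3.0 kcal/mol, eight of ten from +0.4 kcal/mol to +4.4 kcal/mol; this step, one of those counted, lies inside that span. For a further step of this class, the reaction energy at ωB97M-V/def2-TZVP is estimated as the one at B3LYP-D3(BJ)/def2-SVP plus 3.0 kcal/mol, give or take 2.6 kcal/mol, that span's farthest reach from its median; the margin tells how well the one level can stand in for the other in this class, not how accurate either is. On this step: -30.0 kcal/mol plus 3.0 kcal/mol gives -27.0 kcal/mol, against -28.4 kcal/mol at ωB97M-V/def2-TZVP, 1.4 kcal/mol away, inside the margin.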